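Question: how does `C=[CH:8][CH2:7][CH:3]=[O:2]` fall apart into `[C-]#[O+]`, `C=C=C` and `[H][H]` in one step, what does the transition state look like, and how high is the barrier?

The forecaster pictured a fragmentation in which all the changing bonds rearrange in one cyclic array of H3, C3, C7, C8 and H8. It reasoned that such an array of five centres would be harder to reach than the array of six centres of an ordinary retro-ene reaction. The forecaster argued that loss of dihydrogen from a carbonyl compound should be hard in itself. In the forecaster's view a hydrogen would have to be pulled off a carbon that is not acidic, and the two hydrogens would have to come close before they could bond. It reasoned further that the vinylic bond to hydrogen should be among the stronger bonds of the molecule and would add to the cost. The forecaster thought that a step breaking several bonds at an energetic cost should have a product-like transition state. From this it expected C8-H8 to be well stretched there, and it expected H3-H8 to stand close to its final length. For the barrier the forecaster reasoned from unimolecular loss of dihydrogen from simple aldehydes and expected a very high value of that kind.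

Now the answer, starting from the labelled reaction `C=[CH:8][CH2:7][CH:3]=[O:2]>>[O+:2]#[C-:3].C=[C:8]=[CH2:7].[H][H]`. As drawn, C3-H3, C8-H8 and C7-C3 break and H3-H8 forms. The oxygen O2 is the one labelled atom outside the ring of five at the saddle point, and its bond to C3 changes as well.

Geometry comes next, beginning with the hydrogen that leaves the vinylic carbon. The optimised reactant has a C8-H8 distance of 1.10 Å at the reactant end of the path, and the saddle point has a C8-H8 distance of 1.58 Å at the transition state. The forecast of 1.55 Å for C8-H8 is 0.03 Å shorter than the calculated value and counts as a hit. The aldehyde hydrogen starts from a C3-H3 distance of 1.12 Å at the reactant end of the path and is found with a C3-H3 distance of 1.72 Å at the transition state. For the carbon-carbon bond the corresponding values are a C7-C3 distance of 1.52 Å at the reactant end of the path and a C7-C3 distance of 2.15 Å at the transition state. Between the two hydrogens the calculation finds an H3-H8 distance of 0.89 Å, to be set beside an H3-H8 distance of 0.76 Å at the product end of the path. On this contact, the blind forecast of 1.05 Å for H3-H8 at the transition state is 0.16 Å longer than the calculated value.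

How far have the bonds come at that geometry? A convention is needed here: charges are IAO charges and bond orders are Wiberg bond orders in the IAO basis, at B3LYP-D3(BJ)/def2-SVP. The two bonds that change only in order show a C3-O2 bond order of 2.33 at the transition state and a C7-C8 bond order of 1.53. Among the bonds to hydrogen, C3-H3 has made 73% of its change in bond order, and C8-H8 has made 69% of its change in bond order. For the remaining pair, C7-C3 has made 63% of its change in bond order, while H3-H8 has made 62% of its change in bond order. On average the four forming and breaking bonds stand at 67% of their change in bond order. Along the whole path, the path has a single stage. As to where the saddle point lies, the blind forecast that the transition state would be late holds: the saddle point is late.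

The charges on the two hydrogens can be followed as well. H3 carries a charge of 0.08 e on H3 at the reactant end of the path and then a charge of 0.02 e on H3 at the transition state. H8 carries a charge of 0.13 e on H8 at the reactant end of the path and then a charge of 0.01 e on H8 at the transition state.

Last the energies, with their convention: unless something else is named, an energy here is an electronic energy at ωB97M-V/def2-TZVP on geometries from B3LYP-D3(BJ)/def2-SVP in the gas phase, and a barrier is counted from the minimum at the reactant end of the path. The fragmentation comes out with a reaction energy of 44.8 kcal/mol in electronic energy between the minima at the two ends of the path at ωB97M-V/def2-TZVP//B3LYP-D3(BJ)/def2-SVP in the gas phase. Two further functionals were applied to the same geometries. One yields a barrier in electronic energy above the minimum at the reactant end of the path at B3LYP-D3(BJ)/def2-SVP in the gas phase that comes to 83.8 kcal/mol. The other yields a barrier in electronic energy above the minimum at the reactant end of the path at M06-2X/def2-TZVP//B3LYP-D3(BJ)/def2-SVP in the gas phase that comes to 86.4 kcal/mol. The reference value is a barrier in electronic energy above the minimum at the reactant end of the path at ωB97M-V/def2-TZVP//B3LYP-D3(BJ)/def2-SVP in the gas phase that comes to 87.2 kcal/mol. The blind forecast of 80.0 kcal/mol for the barrier in electronic energy above the minimum at the reactant end of the path at ωB97M-V/def2-TZVP//B3LYP-D3(BJ)/def2-SVP in the gas phase lies 7.2 kcal/mol under the calculated value.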